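A forecaster working blind had the structures, the bonds that change, the level and the medium in front of it, and no number of the calculation. The reaction as drawn is `CN(C)C(=O)[C@@:4]1(C(F)(F)F)[CH2:2][C:6](=O)[O:8]1>>CN(C)C(=O)[C:4](C(F)(F)F)=[CH2:2].O=[C:6]=[O:8]`. As drawn, from left to right, this step is a loss of carbon dioxide from a beta-lactone ([2+2] cycloreversion to an alkene).

The reactant holds a four-membered ring of C2, C4, O8 and C6. C4 bears the trifluoromethyl group and the dimethylamide group and carries no hydrogen, while C2 is a methylene with two hydrogens. C6 has single bonds to C2 and O8 and a double bond to the carbonyl oxygen. Four ring bonds are present, and two of them break. On the product side C2-C6 and C4-O8 are lost, C2-C4 rises to a double bond and O8-C6 rises to a double bond. The methylene end, C4 and its two groups leave as one molecule, and C6 with its two oxygens leaves as carbon dioxide.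

The forecaster reasoned that ordinary sigma bonds would have to give way on the climb to the transition state, and that this cost would set the barrier. The forecaster assumed that stretching C4-O8 would build positive charge at C4 and negative charge on O8. It judged both groups on C4 to be strongly electron withdrawing, so it expected positive character there to be penalised. That penalty should push the barrier up. The amide carbonyl would gain conjugation with the new double bond, but this should lower the saddle only slightly. The same penalty should flatten any lead of the carbon-oxygen bond over the carbon-carbon bond. The two breaking bonds should therefore be of comparable length at the transition state, with the carbon-oxygen bond slightly the longer. Both should be clearly stretched beyond their normal lengths, and neither should be severed there. The transition state should sit midway along the path, and it should resemble neither the reactant nor the products. The forecaster concluded with one figure for the barrier, one figure for each breaking bond and the word central for the look of the transition state.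

The first question is the height of the step. Energies are given in electronic energy at ωB97M-V/def2-TZVP//B3LYP-D3(BJ)/def2-SVP in the gas phase, unless something else is named, and a barrier is counted from the minimum at the reactant end of the path. For the step as a whole the calculation has a -11.5 kcal/mol reaction energy in electronic energy between the minima at the two ends of the path at ωB97M-V/def2-TZVP//B3LYP-D3(BJ)/def2-SVP in the gas phase. Reaching the transition state costs a barrier in electronic energy above the minimum at the reactant end of the path at ωB97M-V/def2-TZVP//B3LYP-D3(BJ)/def2-SVP in the gas phase that comes to 51.1 kcal/mol. The blind forecast of 42.0 kcal/mol for the barrier in electronic energy above the minimum at the reactant end of the path at ωB97M-V/def2-TZVP//B3LYP-D3(BJ)/def2-SVP in the gas phase came out 9.1 kcal/mol too low.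

Next come the breaking bonds, one at a time. The optimised reactant has C2-C6 at 1.52 Å at the reactant end of the path, and the transition-state structure has C2-C6 at 1.75 Å at the transition state. The forecast of 2.05 Å for C2-C6 came out 0.30 Å too long. The carbon-oxygen bond of the ring appears with C4-O8 at 1.46 Å at the reactant end of the path and then with C4-O8 at 2.24 Å at the transition state. The forecast of 2.12 Å for C4-O8 came out 0.12 Å too short, which counts as a hit. This structure has a single imaginary frequency of 780i cm-1. C2-C6 makes up 76% of the stretching of the two breaking bonds in the imaginary mode, while C4-O8 makes up 24% of the stretching of the two breaking bonds in the imaginary mode.

By bond order is meant the Wiberg bond order in the IAO basis, by charge the IAO charge, at B3LYP-D3(BJ)/def2-SVP. The two breaking bonds show a bond order of 0.58 for C2-C6 at the transition state and a bond order of 0.16 for C4-O8. The two bonds that stay in the fragments show a bond order of 1.27 for C2-C4 and a bond order of 1.46 for O8-C6. Around the ring, the charge distribution has -0.37 e on O8 at the reactant end of the path and then -0.53 e on O8 at the transition state. For the carbon that bears the two groups, the same comparison gives 0.13 e on C4 at the reactant end of the path and 0.14 e on C4 at the transition state. The carbonyl carbon has 0.53 e on C6 at the reactant end of the path and then 0.58 e on C6 at the transition state. The methylene carbon has -0.32 e on C2 at the reactant end of the path and then -0.35 e on C2 at the transition state.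

As for the course of the path, along the path the bonds change in one stage, and along the path C4-O8 changes before C2-C6. The remaining question is where on that path the transition state stands. C2-C6 has made 39% of its change in bond order at the transition state, and C4-O8 has made 82% of its change in bond order. The two breaking bonds have made 61% of their change in bond order on average. The blind forecast that the transition state would be central does not hold: this is a late transition state.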